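`COC(=O)[C:3]#[N+:6][O-:9].O=[N+]([O-])c1ccc([N:8]=[C:4]=O)cc1`

C3-N8 and O9-C4 are the two bonds we have to make in the step on the board: `COC(=O)[C:3]#[N+:6][O-:9].O=[N+]([O-])c1ccc([N:8]=[C:4]=O)cc1>>COC(=O)[c:3]1[n:6][o:9][c:4](=O)[n:8]1-c1ccc([N+](=O)[O-])cc1`. As drawn, from left to right, this step is a 1,3-dipolar cycloaddition of a nitrile oxide to an isocyanate. Partner A is `COC(=O)[C:3]#[N+:6][O-:9]`, which bears C3, N6 and O9, and partner B is `O=[C:4]=[N:8]c1ccc([N+](=O)[O-])cc1`, which bears C4 and N8.

Let's read the atoms one at a time. C3 carries the ester group and a triple bond to N6, and N6 carries O9. C4 is bonded to N8 and to its own oxygen, and N8 carries the nitrophenyl ring. In the product, C3, N6, O9, C4 and N8 make up a five-membered ring. Along the way, N8-C4 drops to a single bond and C3-N6 drops to a double bond. For what comes next, bond orders are Wiberg bond orders in the IAO basis and charges are IAO charges, at B3LYP-D3(BJ)/def2-SVP.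

Do the two new bonds close in one stage, or does the path pass through something in between? Along the path the bonds change in one stage. How long are the new bonds at the saddle point? The optimised structure has C3-N8 at 2.11 Å and O9-C4 at 2.13 Å at the transition state. The finished ring has a C3-N8 distance of 1.38 Å at the product end of the path and an O9-C4 distance of 1.37 Å.

Which of the two new bonds has come further? C3-N8 has covered 26% of the way to its product bond order at the transition state, and O9-C4 has covered 22% of the way to its product bond order. C3-N8 and O9-C4 are about equally far along at the transition state, with a synchronicity of 0.93 at the transition state. Where does that place the saddle point between the two ends? The two forming bonds have made 24% of their change in bond order on average at the transition state, and the transition state is early. What of the bonds already drawn? They carry a bond order of 1.39 for N6-O9 at the transition state, a bond order of 2.06 for C3-N6 and a bond order of 1.66 for N8-C4.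

Which partner gives electrons to the other? Let's look at the frontier orbitals. The gap from the HOMO of partner A to the LUMO of partner B at B3LYP-D3(BJ)/def2-SVP, 4.9 eV, is smaller than the gap from the HOMO of partner B to the LUMO of partner A at B3LYP-D3(BJ)/def2-SVP, 5.5 eV. The calculation puts a net charge of 0.00 e on partner A at the transition state and a net charge of 0.00 e on partner B at the transition state.

Now the energies. Energies are given in electronic energy at ωB97M-V/def2-TZVP//B3LYP-D3(BJ)/def2-SVP in the gas phase and a barrier is counted from the complex of the two partners, unless something else is named. How high is the climb? The step needs a barrier that comes to 30.7 kcal/mol above the complex of the two partners, in electronic energy at ωB97M-V/def2-TZVP//B3LYP-D3(BJ)/def2-SVP in the gas phase. What does it cost to bend each partner into shape? The electronic distortion energy of partner B at B3LYP-D3(BJ)/def2-SVP in the gas phase, 14.2 kcal/mol, is smaller than that of partner A, 24.7 kcal/mol. And what comes back from their contact? The 24.7 kcal/mol of electronic energy to distort partner A, the 14.2 kcal/mol of electronic energy to distort partner B and the electronic interaction energy of -19.5 kcal/mol between them add up to the barrier of 19.4 kcal/mol in electronic energy above the separated molecules at B3LYP-D3(BJ)/def2-SVP in the gas phase. Where does the step end? The path closes with a reaction energy that comes to -43.8 kcal/mol between the minima at the two ends of the path, in electronic energy at ωB97M-V/def2-TZVP//B3LYP-D3(BJ)/def2-SVP in the gas phase.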